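I start with what the forecaster could see. It had the two drawn ends of the step, `C=[C:3]([N:2](CN)[NH2:9])[CH2:4]O>>[H]/[N:9]=[N+:2](\CN)[C-:3]=C.O[CH3:4]`, the list of bonds that change, and the method. It had no energy, no length and no geometry from the calculation.

I read the structures myself. The reactant is `C=[C:3]([CH2:4]O)[N:2]([NH2:9])CN`. The hydroxymethyl carbon C4 sits on C3. C3 carries N2, and N2 carries N9 with its hydrogen H9. C4-C3 breaks. N9-H9 breaks. C4-H9 forms. Methanol, `[CH3:4]O`, leaves. What remains is `[H]/[N:9]=[N+:2](/[C-:3]=C)CN`, drawn with a positive N2 and a negative C3. The reacting atoms H9, N9, N2, C3 and C4 close a ring of five.

Now the forecaster's line of thought. The forecaster reasoned that a ring of this size would be a cramped array for moving a hydrogen. It reasoned that the barrier should therefore stand above that of an ordinary retro-ene process. The forecaster argued that a charge-separated product from a neutral reactant should cost energy. The forecaster concluded that the transition state should therefore look like the products. It expected H9 to be mostly handed over to C4, with the nitrogen end of the transfer expected to be stretched beyond the carbon end.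

I turn to the saddle point. The calculation gives C4-H9 at 1.41 Å and C4-C3 at 2.38 Å and N9-H9 at 1.29 Å at the transition state. I set the ends of the path beside that: the calculation has N9-H9 at 1.03 Å at the reactant end of the path, and C4-H9 at 1.11 Å at the product end of the path. The mode at the saddle has a single imaginary frequency of 1546i cm-1. I ask what moves in it. In the calculation, C4-H9 makes up 53% of the stretching of the three forming and breaking bonds in the imaginary mode, and N9-H9 makes up 46% of the stretching of the three forming and breaking bonds in the imaginary mode.

Next I ask how far each bond has gone. A convention comes with that: the bond orders are of Wiberg's kind, in the IAO basis and the charges are IAO charges, at B3LYP-D3(BJ)/def2-SVP. By the calculation, C4-C3 stands at 70% of its change in bond order at the transition state. For the hydrogen, C4-H9 stands at 46% of its change in bond order, and N9-H9 stands at 47% of its change in bond order. Over the set, on average the three forming and breaking bonds stand at 55% of their change in bond order.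

Now I need energies. A convention again: energies are given in electronic energy at ωB97M-V/def2-TZVP//B3LYP-D3(BJ)/def2-SVP in the gas phase, unless something else is named, and a barrier is counted from the minimum at the reactant end of the path. The calculation gives a barrier of 91.0 kcal/mol in electronic energy above the minimum at the reactant end of the path at ωB97M-V/def2-TZVP//B3LYP-D3(BJ)/def2-SVP in the gas phase. For the whole step it gives a reaction energy of 54.9 kcal/mol in electronic energy between the minima at the two ends of the path at ωB97M-V/def2-TZVP//B3LYP-D3(BJ)/def2-SVP in the gas phase.

I go through the guesses one at a time. On the height: the blind forecast of 50.0 kcal/mol for the barrier in electronic energy above the minimum at the reactant end of the path at ωB97M-V/def2-TZVP//B3LYP-D3(BJ)/def2-SVP in the gas phase came out 41.0 kcal/mol too low. On the carbon end of the transfer: the blind forecast of 1.35 Å for C4-H9 at the transition state came out 0.06 Å too short, which counts as a hit. On the nitrogen end: the forecast of 1.45 Å for N9-H9 came out 0.16 Å too long. On the place of the saddle along the path: the blind forecast that the transition state would be late does not hold: the saddle point is central.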